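`CO[c:3]1c(=O)o[cH:4][cH:9][cH:1]1.CO[C:7]#[C:6]C>>CO[C@@:3]12C(=O)O[C@@H:4]([CH:9]=[CH:1]1)[C:6](C)=[C:7]2OC`

`O=c1o[cH:4][cH:9][cH:1][c:3]1C(F)(F)F.CO[C:7]#[C:6]C>>CO[C:7]1=[C:6](C)[C@@H:4]2OC(=O)[C@@:3]1(C(F)(F)F)[CH:1]=[CH:9]2`

The two reactions shown share their class: either one, taken from left to right as drawn, is a Diels-Alder reaction of a 2-pyrone with an alkyne.

In both the methoxy member and the trifluoromethyl member, the partner of the pyrone is one and the same alkyne, with a methoxy group on C7 and a methyl group on C6, and the pyrone ring carries the same labels: C3 stands next to the lactone carbonyl carbon, C4 next to the ring oxygen, and C1 and C9 link C3 to C4. The left-hand side of each reaction holds two separate molecules, the pyrone and the alkyne; the right-hand side holds one bicyclic molecule. That molecule has two bonds that the left-hand side lacks: C3-C7 and C4-C6. These close a new carbon ring through C3, C1, C9, C4, C6 and C7, and the carbonyl carbon and the ring oxygen link C3 and C4 as a lactone bridge. As drawn, no pair of bonded atoms comes apart. The changes elsewhere are changes of multiplicity: C3-C1 and C9-C4, drawn double in the pyrone, each drop to a single bond; C1-C9 rises to a double bond; and C7-C6, a triple bond in the alkyne, is a double bond in the product. The one group that differs stands on C3: a methoxy group in the methoxy member, a trifluoromethyl group in the trifluoromethyl member. On each side it is bonded directly to C3, an atom whose bonds change: on the left-hand side to a ring carbon, on the right-hand side to the bridgehead that carries the new C3-C7 bond.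

Only the kind of energy changes; level and medium stay B3LYP-D3(BJ)/def2-SVP and the gas phase; neither kind of energy has structures of its own: structures and harmonic frequencies are those of B3LYP-D3(BJ)/def2-SVP; reaction energies are ranked with their signs, the more negative being the lower, and not ranked at 1.0 kcal/mol or less apart; both reaction energies are defined alike: the difference between the separate, relaxed molecules of the two sides, with the left-hand side subtracted; in the free energies the temperature is 298.15 K and each molecule is an ideal gas at 1 atm; where two molecules become one, the free motion of two is traded for vibration in one, and the entropy so lost puts the reaction energy in free energy above the electronic one. In electronic energy the reaction energy of the methoxy member is -39.7 kcal/mol and that of the trifluoromethyl member -41.8 kcal/mol: the trifluoromethyl member is lower in reaction energy by 2.1 kcal/mol. In free energy the methoxy member shows a reaction energy of -20.8 kcal/mol, the trifluoromethyl member one of -22.5 kcal/mol: the trifluoromethyl member is lower in reaction energy by 1.7 kcal/mol. The difference, the trifluoromethyl member's reaction energy less the methoxy member's, is itself a reaction energy: that of a formal exchange, the trifluoromethyl member's reaction run forwards and the methoxy member's run backwards. On going from electronic energy to free energy the reaction energy of the methoxy member shifts by +18.9 kcal/mol, the one of the trifluoromethyl member by +19.3 kcal/mol: the difference goes from -2.1 kcal/mol to -1.7 kcal/mol, a change of 0.4 kcal/mol. The count for this class covers 533 pairs built from 315 reactions: 0.6 kcal/mol is the median size of a difference's change, 17.9 kcal/mol that of a reaction energy's shift; in eight pairs out of ten the change is 1.9 kcal/mol or less; a lower member can be named in electronic energy in 414 pairs: in free energy the same member is lower in 359, the other in 2, and the call is too close in 53; this pair was itself counted. On a further pair from this class, take the difference in free energy to be its value in electronic energy: within 1.9 kcal/mol of that value eight times out of ten; the ranking is kept in 359 of 414 ranked pairs; single reaction energies are shifted at least twice as much, 17.9 kcal/mol against 0.6 kcal/mol in the median; whether the harmonic treatment is right in itself, these counts do not say. This pair: a change of 0.4 kcal/mol in the difference, within the 1.9 kcal/mol that covers eight pairs in ten; the ranking is the same both times: the trifluoromethyl member lies lower in electronic energy and in free energy.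

How often such an estimate holds was counted on some computed cases of the class; for further cases it may hold less often.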